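`COC(=O)[C:7]1=[C:1](C(=O)OC)[CH2:5][C:4](=[O:6])[CH2:3]1`

Two bonds have to break, C5-C4 and C3-C4, and both are bonds to the ketone carbon C4 in this reaction: `COC(=O)[C:7]1=[C:1](C(=O)OC)[CH2:5][C:4](=[O:6])[CH2:3]1>>COC(=O)[C:7]([C:1](C(=O)OC)=[CH2:5])=[CH2:3].[C-:4]#[O+:6]`. The step drawn here, read from left to right, is a cheletropic loss of carbon monoxide from a cyclic ketone to a diene. On the left stands one molecule, `COC(=O)[C:7]1=[C:1](C(=O)OC)[CH2:5][C:4](=[O:6])[CH2:3]1`, a five-membered ring made of C7, C1, C5, C4 and C3. C7 and C1 are joined by the ring's double bond, and each of them carries a methyl ester group. C5 and C3 are ring methylene carbons with two hydrogens each, both bonded to C4, and C4 holds O6 as its ketone oxygen. On the right stand two molecules. One is the open-chain diene `[CH2:5]=[C:1]([C:7](=[CH2:3])C(=O)OC)C(=O)OC`. In it, C5-C1 rises to a double bond, C7-C3 rises to a double bond, and C1-C7 drops to a single bond between them. C5 and C3 are now the methylene ends of the diene. The other is carbon monoxide, `[C-:4]#[O+:6]`, made of C4 and O6 alone and drawn with a triple bond, a formal negative charge on C4 and a formal positive charge on O6. No two atoms that were apart in the ketone end up bonded to each other. All energies are electronic energies in the gas phase; each reaction energy is taken between the separate, relaxed molecules of the two sides; the geometries come from B3LYP-D3(BJ)/def2-SVP and stay the same at both levels. From M06-2X/def2-TZVP to ωB97M-V/def2-TZVP this step's reaction energy goes from 22.8 kcal/mol to 24.2 kcal/mol; that is a shift of +1.4 kcal/mol. For this class (454 counted steps), the median shift is +1.8 kcal/mol and eight of ten fall between +1.0 kcal/mol and +2.6 kcal/mol; among those counted, this step lies inside that span. With a further step of this class in hand, add 1.8 kcal/mol to the value at M06-2X/def2-TZVP, and the result estimates its reaction energy at ωB97M-V/def2-TZVP, give or take 0.8 kcal/mol, as far as that span reaches from the median; that margin is on the change of level alone. On this step: 22.8 kcal/mol plus 1.8 kcal/mol gives 24.6 kcal/mol, where ωB97M-V/def2-TZVP gives 24.2 kcal/mol; 0.4 kcal/mol apart, inside the margin.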